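Seeing the four-membered lactam ring of `C[CH:9]1[NH:1][C:5](=O)[C:7]1(C)N`, the forecaster thought of a ring that should fall apart into two unsaturated pieces in one go. As drawn, the ring runs N1, C5, C7, C9 and back to N1. C5 carries the carbonyl oxygen, C7 carries a methyl group and an amino group, C9 carries a methyl group. Going to the products `C/[CH:9]=[C:7](\C)N` and `O=[C:5]=[NH:1]`, C7-C5 breaks and C9-N1 breaks. C7-C9 rises to a double bond in the enamine, and N1-C5 rises to a double bond in the isocyanic acid fragment. Note to self: both ring bonds that go are opposite each other, and the two that stay each end up in a different fragment.

The forecaster reasoned that such a fragmentation should be costly in itself, because two sigma bonds would have to stretch before the new pi systems could pay anything back. It reasoned further that the substituents should make this case cheaper than an unassisted one. In the forecaster's view the amino group on C7 would donate as the bond from C7 to the carbonyl carbon lengthens, and the lone pair of N1 would feed into the carbonyl at C5. From this push and pull the forecaster concluded that the carbon-carbon cleavage should run ahead and stretch to beyond a bonding distance, while the carbon-nitrogen bond should be only moderately stretched at the saddle point. The forecaster judged that one bond would be largely gone and the other only starting, and so it expected a central transition state. For the barrier it expected a value below that of an unassisted four-ring fragmentation, though still a large one.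

Now the calculation, geometry to begin with. The reacting atoms form a ring of four atoms at the saddle point. For the carbon-carbon bond the starting structure has a C7-C5 distance of 1.56 Å at the reactant end of the path, and the saddle point has a C7-C5 distance of 1.80 Å at the transition state. On this length, the forecast of 2.15 Å for C7-C5 is 0.35 Å longer than the calculated value. The other breaking bond begins with a C9-N1 distance of 1.47 Å at the reactant end of the path and reaches a C9-N1 distance of 2.25 Å at the transition state. The forecast of 1.75 Å for C9-N1 is 0.50 Å shorter than the calculated value.

Next question: how far has each bond come in electronic terms? A convention to keep in mind for these notes: charges are IAO charges and bond orders are Wiberg bond orders in the IAO basis, at B3LYP-D3(BJ)/def2-SVP. The optimised saddle point shows a C7-C5 bond order of 0.53 at the transition state and a C9-N1 bond order of 0.21. The two bonds that stay in the fragments show a C7-C9 bond order of 1.24 and an N1-C5 bond order of 1.56. In terms of progress, C7-C5 stands at 39% of its change in bond order, and C9-N1 stands at 78% of its change in bond order. As for the sequence, along the path C9-N1 changes before C7-C5, and the path has a single stage. The forecast that the carbon-carbon cleavage would run ahead does not hold. The charge on the ring nitrogen is worth writing down as a pair: N1 with a charge of -0.36 e at the reactant end of the path, then N1 with a charge of -0.59 e at the transition state. For the average over both cleavages, the two breaking bonds have made 59% of their change in bond order on average. Regarding where the saddle point sits on the path, the blind forecast that the transition state would be central holds: the transition state is central.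

Energies come at the end. Convention: what follows is electronic energy at ωB97M-V/def2-TZVP on geometries from B3LYP-D3(BJ)/def2-SVP in the gas phase wherever nothing else is named, with each barrier counted from the minimum at the reactant end of the path. Between the end points the computed path has an 8.0 kcal/mol reaction energy in electronic energy between the minima at the two ends of the path at ωB97M-V/def2-TZVP//B3LYP-D3(BJ)/def2-SVP in the gas phase. The climb to the four-atom saddle point comes out as a 52.6 kcal/mol barrier in electronic energy above the minimum at the reactant end of the path at ωB97M-V/def2-TZVP//B3LYP-D3(BJ)/def2-SVP in the gas phase. Set against that number, the blind forecast of 42.0 kcal/mol for the barrier in electronic energy above the minimum at the reactant end of the path at ωB97M-V/def2-TZVP//B3LYP-D3(BJ)/def2-SVP in the gas phase lies 10.6 kcal/mol under the calculated value.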